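`CCCC[c:6]1[n:9][n:4][n:2](C)[n:8]1`

A butyl group sits on C6 and a methyl group on N2. N9, N4 and N8 carry no group. The ring is five-membered.

The step as drawn is `CCCC[c:6]1[n:9][n:4][n:2](C)[n:8]1>>CCCC[C:6]#[N+:8][N-:2]C.[N:9]#[N:4]`. As drawn, from left to right, this step is a loss of dinitrogen from a 2,5-disubstituted tetrazole to a nitrile imine.

Which bonds go? C6-N9 and N2-N4 break, and N9 and N4 leave as a separate molecule. C6, N8 and N2 stay joined as a chain, with the butyl group on one end and the methyl group on the other. The right side draws C6-N8 and N4-N9 as triple bonds, with a positive charge on N8 and a negative charge on N2.

What should that cost? The forecaster reasoned that the price would lie in giving up the stabilization of the ring and in forming a high-energy dipole. It thought the two alkyl groups would ease that dipole only slightly. The forecaster argued that the driving force would come almost entirely from the strong triple bond of the departing dinitrogen. It reasoned that electronic energy would count no entropic help from the fragmentation. It expected the products to lie above the reactant by much less than the barrier. It expected a barrier of the kind that would call for strong heating.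

Unless something else is named, an energy here is an electronic energy at ωB97M-V/def2-TZVP on geometries from B3LYP-D3(BJ)/def2-SVP in the gas phase, and a barrier is counted from the reactant at its lowest located minimum. How high, then, is the saddle point? The calculation gives a 50.9 kcal/mol barrier in electronic energy above the reactant at its lowest located minimum at ωB97M-V/def2-TZVP//B3LYP-D3(BJ)/def2-SVP in the gas phase. The blind forecast of 42.0 kcal/mol for the barrier in electronic energy above the reactant at its lowest located minimum at ωB97M-V/def2-TZVP//B3LYP-D3(BJ)/def2-SVP in the gas phase came out 8.9 kcal/mol too low.

What does that barrier become in the other kinds of energy? With zero-point energy included, the step has a 47.2 kcal/mol barrier in electronic energy with zero-point energy above the reactant at its lowest located minimum at ωB97M-V/def2-TZVP//B3LYP-D3(BJ)/def2-SVP in the gas phase. The enthalpy of activation is the difference in enthalpy between the saddle point and the reactant, which puts the thermal energy of motion and the pressure-volume term on top of the electronic and zero-point energy. For this step the calculation reports a 47.8 kcal/mol barrier in enthalpy above the reactant at its lowest located minimum at ωB97M-V/def2-TZVP//B3LYP-D3(BJ)/def2-SVP in the gas phase. Free energy is the next kind, and the harmonic treatment gives a 46.6 kcal/mol barrier in free energy (harmonic, 1 atm) above the reactant at its lowest located minimum at ωB97M-V/def2-TZVP//B3LYP-D3(BJ)/def2-SVP in the gas phase. The low modes, treated after Grimme, yield a 46.6 kcal/mol barrier in free energy (low modes after Grimme, 1 atm) above the reactant at its lowest located minimum at ωB97M-V/def2-TZVP//B3LYP-D3(BJ)/def2-SVP in the gas phase. A change of standard state gives a 46.6 kcal/mol barrier in free energy (harmonic, 1 M) above the reactant at its lowest located minimum at ωB97M-V/def2-TZVP//B3LYP-D3(BJ)/def2-SVP in the gas phase. With both the Grimme low modes and that standard state in place, the step has a 46.6 kcal/mol barrier in free energy (low modes after Grimme, 1 M) above the reactant at its lowest located minimum at ωB97M-V/def2-TZVP//B3LYP-D3(BJ)/def2-SVP in the gas phase.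

Where does the step lead? The step carries a reaction energy of 24.2 kcal/mol in electronic energy between the minima at the two ends of the path at B3LYP-D3(BJ)/def2-SVP in the gas phase. It carries a reaction energy of 25.7 kcal/mol in electronic energy between the minima at the two ends of the path at ωB97M-V/def2-TZVP//B3LYP-D3(BJ)/def2-SVP in the gas phase. It also has a reaction energy of 28.0 kcal/mol in electronic energy between the separate, relaxed molecules of the two sides at ωB97M-V/def2-TZVP//B3LYP-D3(BJ)/def2-SVP in the gas phase. The blind forecast of 25.0 kcal/mol for the reaction energy in electronic energy between the separate, relaxed molecules of the two sides at ωB97M-V/def2-TZVP//B3LYP-D3(BJ)/def2-SVP in the gas phase came out 3.0 kcal/mol too low.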